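`Cl[B-:6](Cl)([CH2:4][CH:8]=[CH2:5])[N+:1](C1OCCO1)=[CH2:7]>>Cl[B:6](Cl)[N:1](C1OCCO1)[CH2:7][CH2:5][CH:8]=[CH2:4]`

`CC(C)(C)[N+:1]([B-:6](Cl)(Cl)[CH2:4][CH:8]=[CH2:5])=[CH2:7]>>CC(C)(C)[N:1]([B:6](Cl)Cl)[CH2:7][CH2:5][CH:8]=[CH2:4]`

The two reactions shown share their class: either one, taken from left to right as drawn, is a transfer of the allyl group from boron to the imine carbon within the adduct of an allylborane with an imine, over a ring of six, giving an aminoborane.

Both reactions share one reacting core and one set of labels, so a single description covers them. Left-hand side: one molecule, in which B6 bears two chlorines, the allyl chain through C4, and N1. B6 has the formal minus charge and N1 the formal plus charge. N1 also carries the methylene carbon C7 through a double bond, and the chain ends in the methylene carbon C5. Right-hand side: one molecule with no formal charges, an aminoborane in which B6 keeps its two chlorines and its link to N1 and has three bonds in all. A four-carbon chain now runs from N1 through C7, C5 and C8 to C4, ending in a methylene at C4.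

The new bond is C5-C7, which forms. C4-B6 breaks. C8-C4 rises to a double bond. C5-C8 drops to a single bond, and N1-C7 drops to a single bond.

The one changed group is the substituent on N1. The 1,3-dioxolan-2-yl member has a five-membered ring there, joined through the carbon between its two oxygens. The tert-butyl member has a tert-butyl group, joined through its central carbon. On both sides of each reaction, this group sits directly on N1, an atom whose bond to C7 changes.

Reaction energies are ranked with their signs, the more negative being the lower, and not ranked at 1.0 kcal/mol or less apart; both reaction energies are defined alike: the difference between the reactant and the product, each at its lowest located minimum, with the left-hand side subtracted; neither the kind of energy nor the medium changes: each number is an electronic reaction energy in the gas phase; reactants and products keep the structures optimised at B3LYP-D3(BJ)/def2-SVP, at whichever level their energy is computed.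

For the reaction energy at B3LYP-D3(BJ)/def2-SVP the calculation returns -23.7 kcal/mol for the 1,3-dioxolan-2-yl member and -17.8 kcal/mol for the tert-butyl member; the two differ by 5.9 kcal/mol, with the 1,3-dioxolan-2-yl member the lower.

Taken at ωB97M-V/def2-TZVP, the reaction energy is -23.8 kcal/mol in the 1,3-dioxolan-2-yl member's case and -17.4 kcal/mol in the tert-butyl member's: a difference of 6.4 kcal/mol, and the 1,3-dioxolan-2-yl member lies lower.

Subtracting the 1,3-dioxolan-2-yl member's reaction energy from the tert-butyl member's gives the energy of a formal exchange: the tert-butyl member's reaction forwards, the 1,3-dioxolan-2-yl member's backwards.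

The 1,3-dioxolan-2-yl member's reaction energy shifts by -0.1 kcal/mol between B3LYP-D3(BJ)/def2-SVP and ωB97M-V/def2-TZVP; the tert-butyl member's shifts by +0.4 kcal/mol: the difference goes from +5.9 kcal/mol to +6.4 kcal/mol, a change of 0.5 kcal/mol.

For 182 counted pairs from 134 reactions of the class, a pair's difference changes by a median of 0.6 kcal/mol, against 0.6 kcal/mol for a reaction energy alone, both as sizes; in eight pairs out of ten the change is 1.0 kcal/mol or less; a lower member can be named at B3LYP-D3(BJ)/def2-SVP in 102 pairs: at ωB97M-V/def2-TZVP the same member is lower in 89, the other in none, and the call is too close in 13; this pair was itself counted for the class.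

If a pair is a new one of this class, the difference at B3LYP-D3(BJ)/def2-SVP serves as the estimate at ωB97M-V/def2-TZVP, to within 1.0 kcal/mol eight times out of ten; in 89 of the 102 ranked pairs the lower member stays the same; here the difference is no steadier than a single reaction energy, whose median shift is 0.6 kcal/mol against 0.6 kcal/mol; the 1.0 kcal/mol reflects how the differences scatter, not how accurate either level is.

The rule, applied to this pair, misses by 0.5 kcal/mol, within the 1.0 kcal/mol allowed; the ranking is the same both times: the 1,3-dioxolan-2-yl member lies lower at B3LYP-D3(BJ)/def2-SVP and at ωB97M-V/def2-TZVP.

How often such an estimate holds was counted on some computed cases of the class; for further cases it may hold less often.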